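Two structures and one product, nothing more: `C[C:9]#[N+:6][CH2-:4].COC(=O)C[C:7](C)=[CH2:1]>>COC(=O)C[C@@:7]1(C)[C:9](C)=[N:6][CH2:4][CH2:1]1`. The forecaster thought of C4 as the carbon that would hold the nucleophilic charge.

The step drawn here, read from left to right, is a 1,3-dipolar cycloaddition of a nitrile ylide to an alkene. Partner A is `[CH2-:4][N+:6]#[C:9]C`, which bears C4, N6 and C9, and partner B is `[CH2:1]=[C:7](C)CC(=O)OC`, which bears C1 and C7.

I read the drawing before anything else. C4 is a terminal carbon with a formal negative charge. N6 carries the formal positive charge and is triply bonded to C9. In partner B, C1 is the methylene end of the double bond. C7 is the other end, and it bears a methyl group and a methylene that leads to the ester group. Two bonds form: C4-C1 and C9-C7. The product holds a five-membered ring. I fix that and move on.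

The forecaster reasoned that the methylene would insulate the ester from the double bond. It expected the filled orbital of the dipole to donate into the empty orbital of the alkene. C4 should then seek C1, the unsubstituted end with the larger coefficient. The forecaster expected C4-C1 to be clearly the more advanced bond at the transition state, and C9 should reach C7 from farther away. The forecaster judged the dipole reactive. It expected the climb from the complex to be mostly enthalpic. The forecaster concluded that the transition state would be early, with both forming bonds still long.

Now I turn to the calculation. I take one question at a time, and I commit to the lengths before any energy. I start with C4-C1. The optimised structure has C4-C1 at 2.50 Å at the transition state. The forecast of 2.20 Å for C4-C1 came out 0.30 Å too short.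

Now the other forming bond. In the calculation the same structure has C9-C7 at 2.42 Å. The forecast of 2.72 Å for C9-C7 came out 0.30 Å too long. The path ends with C9-C7 at 1.54 Å at the product end of the path and C4-C1 at 1.54 Å.

I need a measure for the next question. Charges are IAO charges and bond orders are Wiberg bond orders in the IAO basis, at B3LYP-D3(BJ)/def2-SVP. How far have the forming bonds come? The structure carries a bond order of 0.25 for C4-C1 at the transition state and a bond order of 0.22 for C9-C7. On average the two forming bonds stand at 24% of their change in bond order. The blind forecast that the transition state would be early holds: the transition state is early. Comparing the two bonds, C4-C1 and C9-C7 are about equally far along at the transition state. On the shape of the path, along the path the bonds change in one stage.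

The bonds inside the partners come next. The same structure holds a bond order of 1.66 for C7-C1 at the transition state and a bond order of 1.44 for C4-N6.

What about charge across the two partners? Partner A has given up 0.12 e of charge at the transition state, and partner B has taken up 0.12 e of charge at the transition state. Atom by atom, the path opens with C4 with a charge of -0.30 e at the reactant end of the path and C1 with a charge of -0.32 e. The saddle has C4 with a charge of -0.25 e at the transition state and C1 with a charge of -0.34 e.

Then the frontier orbitals. The gap from the HOMO of partner B to the LUMO of partner A at B3LYP-D3(BJ)/def2-SVP, 6.8 eV, is larger than the gap from the HOMO of partner A to the LUMO of partner B at B3LYP-D3(BJ)/def2-SVP, 5.5 eV.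

Energies remain, and I leave them for the end. What follows is free energy (low modes after Grimme, 1 atm) at B3LYP-D3(BJ)/def2-TZVP on geometries from B3LYP-D3(BJ)/def2-SVP in the gas phase, with each barrier counted from the complex of the two partners, wherever nothing else is named. I begin with the cost of reshaping the two partners. The 11.0 kcal/mol of electronic energy to distort partner A, the 7.2 kcal/mol of electronic energy to distort partner B and the electronic interaction energy of -16.2 kcal/mol between them add up to the barrier of 2.0 kcal/mol in electronic energy above the separated molecules at B3LYP-D3(BJ)/def2-SVP in the gas phase.

For the step as a whole, the calculation gives a reaction energy that comes to -51.9 kcal/mol in free energy (low modes after Grimme, 1 atm) between the minima at the two ends of the path at B3LYP-D3(BJ)/def2-TZVP//B3LYP-D3(BJ)/def2-SVP in the gas phase.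

The last number I need is the climb itself, and here it is a barrier that comes to 12.8 kcal/mol in free energy (low modes after Grimme, 1 atm) above the complex of the two partners at B3LYP-D3(BJ)/def2-TZVP//B3LYP-D3(BJ)/def2-SVP in the gas phase. The blind forecast of 16.0 kcal/mol for the barrier in free energy (low modes after Grimme, 1 atm) above the complex of the two partners at B3LYP-D3(BJ)/def2-TZVP//B3LYP-D3(BJ)/def2-SVP in the gas phase came out 3.2 kcal/mol too high. On the same geometries the more reliable ωB97M-V/def2-TZVP puts this step's reaction energy about 12 kcal/mol lower than B3LYP-D3(BJ)/def2-TZVP does, which would make it about -64 kcal/mol in free energy.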